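What is the barrier of the step `CCC(=O)/[C:7]([C:3](C(F)(F)F)=[O:6])=[C:2](\C)[O:9][C:8](C)=O>>CCC(=O)/[C:7](=[C:3](\C(F)(F)F)[O:6][C:8](C)=O)[C:2](C)=[O:9]`, and from which zero, at which level and in which medium is that number counted?

C7 carries the propanoyl group and is bonded to both C2 and C3. C3 bears the trifluoromethyl group and the carbonyl oxygen O6. C2 bears a methyl group and the oxygen O9, and O9 holds the acetyl carbon C8, which has its own methyl group and carbonyl oxygen. As drawn, O6-C8 forms and O9-C8 breaks; C3-C7 and C2-O9 each rise to a double bond, while O6-C3 and C7-C2 each drop to a single bond. As drawn, from left to right, this step is a 1,5-shift of an acyl group between the two oxygens of an enol ester of a 1,3-dicarbonyl compound.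

The forecaster pictured C8 bound to both oxygens at the saddle point, and it reasoned that the barrier should reflect the cost of forcing that carbon into a tetrahedral geometry while the backbone reorganizes. The forecaster reasoned that the trifluoromethyl group weakens O6 as a nucleophile, and it thought that the same group should let the C3 carbonyl loosen without strong resistance. It expected a barrier typical of a heavily substituted tetrahedral centre. For the reaction energy, the forecaster reasoned that the trifluoromethyl group destabilizes the ketone of the reactant. Trading that ketone for an ordinary methyl ketone should be moderately favorable. Weaker donation from the enol ester oxygen into the alkene should offset part of that gain. The forecaster expected a mildly downhill reaction.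

The convention comes next: the level is ωB97M-V/def2-TZVP//B3LYP-D3(BJ)/def2-SVP in the gas phase and the energies are given in electronic energy, unless something else is named; a barrier is counted from the reactant at its lowest located minimum. For this step the calculation gives a barrier in electronic energy above the reactant at its lowest located minimum at ωB97M-V/def2-TZVP//B3LYP-D3(BJ)/def2-SVP in the gas phase that comes to 14.0 kcal/mol. The blind forecast of 27.0 kcal/mol for the barrier in electronic energy above the reactant at its lowest located minimum at ωB97M-V/def2-TZVP//B3LYP-D3(BJ)/def2-SVP in the gas phase lies 13.0 kcal/mol over the calculated value.

The minimum at the reactant end of the path is a starting point of its own, and from it the count yields a barrier in electronic energy above the minimum at the reactant end of the path at ωB97M-V/def2-TZVP//B3LYP-D3(BJ)/def2-SVP in the gas phase that comes to 14.0 kcal/mol.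

Now the level of theory. Keeping the structures of the saddle point and of the minima on both sides as B3LYP-D3(BJ)/def2-SVP gave them, the barrier in electronic energy above the reactant at its lowest located minimum in the gas phase is 11.7 kcal/mol at B3LYP-D3(BJ)/def2-SVP, 11.5 kcal/mol at B3LYP/6-31G(d), 11.7 kcal/mol at PBE0-D3(BJ)/def2-SVP, 14.4 kcal/mol at ωB97X-D/def2-SVP and 14.0 kcal/mol at ωB97M-V/def2-TZVP. Taking the shifts one at a time, set against B3LYP-D3(BJ)/def2-SVP, B3LYP/6-31G(d)//B3LYP-D3(BJ)/def2-SVP moves the barrier, counted from the reactant at its lowest located minimum, by 0.2 kcal/mol, which counts as about the same, both in electronic energy in the gas phase. Next, set against B3LYP-D3(BJ)/def2-SVP, PBE0-D3(BJ)/def2-SVP//B3LYP-D3(BJ)/def2-SVP moves the barrier, counted from the reactant at its lowest located minimum, by 0.0 kcal/mol, which counts as about the same, both in electronic energy in the gas phase. The third comparison is this: set against B3LYP-D3(BJ)/def2-SVP, ωB97X-D/def2-SVP//B3LYP-D3(BJ)/def2-SVP raises the barrier, counted from the reactant at its lowest located minimum, by 2.7 kcal/mol, both in electronic energy in the gas phase.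

Solvent comes last, with acetonitrile first: going from the gas phase to a conductor-like polarizable continuum model of acetonitrile at B3LYP-D3(BJ)/def2-SVP, in electronic energy, moves the barrier, counted from the reactant at its lowest located minimum, by 0.5 kcal/mol, which counts as about the same. Then, going from the gas phase to the SMD (solvation model based on density) continuum model of acetonitrile at B3LYP-D3(BJ)/def2-SVP, in electronic energy, moves the barrier, counted from the reactant at its lowest located minimum, by 0.3 kcal/mol, which counts as about the same. Toluene is the other medium: going from the gas phase to a conductor-like polarizable continuum model of toluene at B3LYP-D3(BJ)/def2-SVP, in electronic energy, moves the barrier, counted from the reactant at its lowest located minimum, by 0.3 kcal/mol, which counts as about the same. Finally, going from the gas phase to the SMD (solvation model based on density) continuum model of toluene at B3LYP-D3(BJ)/def2-SVP, in electronic energy, moves the barrier, counted from the reactant at its lowest located minimum, by 0.0 kcal/mol, which counts as about the same.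

The step closes with a 0.0 kcal/mol reaction energy in electronic energy between the minima at the two ends of the path at ωB97M-V/def2-TZVP//B3LYP-D3(BJ)/def2-SVP in the gas phase. Its two ends also show a 0.0 kcal/mol reaction energy in electronic energy between the minima at the two ends of the path at B3LYP-D3(BJ)/def2-SVP in the gas phase. The molecules of the two sides give a 0.0 kcal/mol reaction energy in electronic energy between the separate, relaxed molecules of the two sides at ωB97M-V/def2-TZVP//B3LYP-D3(BJ)/def2-SVP in the gas phase. The blind forecast of -4.0 kcal/mol for the reaction energy in electronic energy between the separate, relaxed molecules of the two sides at ωB97M-V/def2-TZVP//B3LYP-D3(BJ)/def2-SVP in the gas phase lies 4.0 kcal/mol under the calculated value.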